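I start with the two dienes as drawn. One is `C=CC[C@@H](C=C)C(C)C`, the other `C=CC[C@@H](C=C)O[Si](C)(C)C`. The labelled reaction of the isopropyl member is `CC(C)[C@@H:1]([CH2:8][CH:6]=[CH2:9])[CH:5]=[CH2:3]>>CC(C)/[CH:1]=[CH:5]/[CH2:3][CH2:9][CH:6]=[CH2:8]`. Six carbons do the work. C8-C1 breaks, C9-C3 forms, and the reacting atoms close a chair ring of six atoms at the transition state. The group that varies sits on C1 itself, an atom that gives up a bond. In one member C1 bears an isopropyl group. In the other it bears a trimethylsiloxy group, bound through oxygen.

What would one expect from that alone? The forecaster reasoned that C1 would become somewhat electron-poor as its bond to C8 stretches. It reasoned that the oxygen lone pairs could donate into the orbital opening on C1. The forecaster thought that the isopropyl group would offer only weak donation. The forecaster assumed that oxygen on a saturated carbon would help the reactant far less than the transition state. The trimethylsiloxy member was therefore expected to have the lower barrier, by several units of energy.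

I need energies now, and barriers are counted from the reactant at its lowest located minimum; unless something else is named they are given in electronic energy, in the gas phase, at ωB97M-V/def2-TZVP//B3LYP-D3(BJ)/def2-SVP. On the question of which member: the blind forecast that the trimethylsiloxy member would have the lower barrier does not hold: the barrier in electronic energy above the reactant at its lowest located minimum at ωB97M-V/def2-TZVP//B3LYP-D3(BJ)/def2-SVP in the gas phase for the isopropyl member, 37.9 kcal/mol, is lower than that for the trimethylsiloxy member, 39.6 kcal/mol. As for the size, the blind forecast of 3.0 kcal/mol for the gap by which the trimethylsiloxy member would lie below the other, both barriers taken in electronic energy above the reactant at its lowest located minimum at ωB97M-V/def2-TZVP//B3LYP-D3(BJ)/def2-SVP in the gas phase, came out 4.7 kcal/mol too large. Put from one member to the other, the barrier in electronic energy above the reactant at its lowest located minimum at ωB97M-V/def2-TZVP//B3LYP-D3(BJ)/def2-SVP in the gas phase of the trimethylsiloxy member lies 1.7 kcal/mol above that of the isopropyl member.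

Next I look at each saddle point. The changed group stands on C1. I ask about C8-C1 and several charges, and the bond orders are of Wiberg's kind, in the IAO basis and the charges are IAO charges, at B3LYP-D3(BJ)/def2-SVP. The calculation finds that the two members are about the same in the C8-C1 distance, the charge on C9, the charge on C8 and the charge on C3, all at the transition state. That leaves the other end of the ring and C1 itself. For the new bond, C9-C3 at the transition state of the isopropyl member, 2.12 Å, is shorter than that bond at the transition state of the trimethylsiloxy member, 2.18 Å. Within the isopropyl member, C9-C3 at the transition state of the isopropyl member, 2.12 Å, and C8-C1, 2.10 Å, are about the same. Within the trimethylsiloxy member, C9-C3 at the transition state of the trimethylsiloxy member, 2.18 Å, is longer than C8-C1, 2.09 Å. On the substituted carbon, the charge on C1 at the transition state of the trimethylsiloxy member, 0.10 e, is more positive than that at the transition state of the isopropyl member, -0.10 e. On position along the path, the transition state is central in both members. Where does each step end? In the computed energies, the reaction energy in electronic energy between the separate, relaxed molecules of the two sides at ωB97M-V/def2-TZVP//B3LYP-D3(BJ)/def2-SVP in the gas phase for the isopropyl member, -1.9 kcal/mol, and that for the trimethylsiloxy member, -1.1 kcal/mol, are about the same. At the level of the geometries, the barrier in electronic energy above the reactant at its lowest located minimum at B3LYP-D3(BJ)/def2-SVP in the gas phase for the isopropyl member, 31.7 kcal/mol, and that for the trimethylsiloxy member, 32.5 kcal/mol, are about the same.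

Does the C9-C3 distance go along with the barrier in this pair?

In this pair the lower barrier in electronic energy above the reactant at its lowest located minimum at ωB97M-V/def2-TZVP//B3LYP-D3(BJ)/def2-SVP in the gas phase goes with the shorter C9-C3 distance at the transition state.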